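`CC[C:8]#[N+:4][CH2-:1].N#CC[CH:6]=[CH2:2]`

An ethyl group sits on C8, and C8 is joined by a triple bond to N4, which carries the formal plus charge. N4 also holds C1, a methylene end with the formal minus charge. In the alkene, C2 is the bare methylene end of the double bond and its neighbour C6 carries a cyanomethyl group, with the cyano group one carbon away from C6. The step as drawn: `CC[C:8]#[N+:4][CH2-:1].N#CC[CH:6]=[CH2:2]>>CC[C:8]1=[N:4][CH2:1][C@H:6](CC#N)[CH2:2]1`. As drawn, from left to right, this step is a 1,3-dipolar cycloaddition of a nitrile ylide to an alkene.

Two bonds form, C8-C2 and C1-C6: C8 pairs with the bare methylene end and C1 with the substituted carbon C6. C2-C6 drops to a single bond. The ring in the drawn product has five atoms, one of them nitrogen. In that ring the ethyl group stays on C8, now doubly bonded to N4, and the cyanomethyl group stays on C6, drawn as a stereocentre. Both formal charges are gone.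

What I want from the path: where the saddle point sits, how high it stands, and how the two new bonds share the change between them. Conventions, so I keep them straight. The level is B3LYP-D3(BJ)/def2-SVP in the gas phase, the energies are given in electronic energy and a barrier is counted from the complex of the two partners, unless something else is named. Bond orders are Wiberg bond orders in the IAO basis.

Now along the path from the reactant end, watching the two distances. Take C8-C2 and C1-C6: the point at 2% of the stretch of the path in which the bonds change has an electronic energy at B3LYP-D3(BJ)/def2-SVP in the gas phase of 3.6 kcal/mol above the complex of the two partners, with 2.79 Å for C8-C2 (bond order 0.06), 3.12 Å for C1-C6 (0.05).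

Where does the transition state lie? The transition state lies at 43% of the stretch of the path in which the bonds change. How high is that saddle point? The calculation finds a 7.0 kcal/mol barrier above the complex of the two partners, in electronic energy at B3LYP-D3(BJ)/def2-SVP in the gas phase. Beside it stands an 8.2 kcal/mol barrier above the complex of the two partners, in electronic energy at ωB97M-V/def2-TZVP//B3LYP-D3(BJ)/def2-SVP in the gas phase.

At the saddle point, which of C8-C2 and C1-C6 has come further? At the transition state, C8-C2 and C1-C6 are about equally far along. How far have the two of them come in bond order? The two forming bonds have made 24% of their change in bond order at the transition state, on average: by that measure (under 40% early, over 60% late) it is early; where it lies on the way, in per cent of the stretch, is another measure.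

Do C8-C2 and C1-C6 change together along the whole stretch, or one after the other? Along the path C8-C2 and C1-C6 change together. And where does each of them reach the middle of its change? C8-C2 reaches half of its change at 60% of the stretch of the path in which the bonds change, and C1-C6 reaches half of its change at 61% of that stretch.

Back to the atoms C8, C2, C1 and C6 for the distances: the point at 73% of the stretch of the path in which the bonds change has an electronic energy at B3LYP-D3(BJ)/def2-SVP in the gas phase of 11.4 kcal/mol below the complex of the two partners, with 2.00 Å for C8-C2 (bond order 0.71), 2.11 Å for C1-C6 (0.69). The path goes on beyond the point at 73% of that stretch: the energy there is still 55.5 kcal/mol above the minimum at the product end of the path. The calculation gives a -66.9 kcal/mol reaction energy between the minima at the two ends of the path, in electronic energy at B3LYP-D3(BJ)/def2-SVP in the gas phase. On the same geometries the more reliable ωB97M-V/def2-TZVP gives this step a reaction energy of -74.6 kcal/mol.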